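`c1ccc([C:7]2=[CH:3][CH:4]=[CH:1]C[CH2:6]2)nc1`

I begin with the bonds. H6-C1 forms. H6-C6 breaks. One hydrogen leaves one ring carbon and arrives at another, and nothing else is made or cut.

I write the step down: `c1ccc([C:7]2=[CH:3][CH:4]=[CH:1]C[CH2:6]2)nc1>>c1ccc([C:7]2=[CH:6]C[CH2:1][CH:4]=[CH:3]2)nc1`. The reactant is `c1ccc([C:7]2=[CH:3][CH:4]=[CH:1]C[CH2:6]2)nc1`. I read its ring. C7 carries the pyridyl group and is double-bonded to C3. C3 is joined to C4 by a single bond. C4 is double-bonded to C1. C6 is the saturated neighbour of C7, and it holds H6. One unlabelled methylene group joins C1 and C6 and closes the six-membered carbocycle.

Now I follow the hydrogen. H6 leaves C6 at one end of the chain C6, C7, C3, C4, C1 and arrives at C1, the other end. The double bonds have to move along with it. C6-C7 rises to a double bond. C7-C3 drops to a single bond. C3-C4 rises to a double bond. C4-C1 drops to a single bond. I check this against the product, `c1ccc([C:7]2=[CH:6]C[CH2:1][CH:4]=[CH:3]2)nc1`. C7 is still the carbon with the pyridyl group, now double-bonded to C6. C1 is now saturated and bears the former H6. The drawing is in order.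

The pyridine ring is drawn the same on both sides. I leave it alone.

Now the energies. The saddle point and the minima on both sides were optimised at B3LYP-D3(BJ)/def2-SVP, and every other level is a single point on those structures. Before any number I fix the convention: barriers are counted from the reactant at its lowest located minimum; unless something else is named they are given in electronic energy, in the gas phase, at B3LYP-D3(BJ)/def2-SVP.

How high is the barrier at the geometry's own level? The calculation finds a barrier in electronic energy above the reactant at its lowest located minimum at B3LYP-D3(BJ)/def2-SVP in the gas phase that comes to 44.4 kcal/mol. And where does the product end up? For that I have a reaction energy in electronic energy between the separate, relaxed molecules of the two sides at B3LYP-D3(BJ)/def2-SVP in the gas phase that comes to 1.8 kcal/mol.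

What does the dispersion term do here? I take it out and keep the basis set, which leaves a barrier in electronic energy above the reactant at its lowest located minimum at B3LYP/def2-SVP//B3LYP-D3(BJ)/def2-SVP in the gas phase that comes to 45.0 kcal/mol. In the calculation, at B3LYP-D3(BJ)/def2-SVP, in electronic energy, the D3(BJ) dispersion term moves the barrier, counted from the reactant at its lowest located minimum, by 0.6 kcal/mol, which counts as about the same.

Next question: what does the other basis set give? With the dispersion term back in, there is a barrier in electronic energy above the reactant at its lowest located minimum at B3LYP-D3(BJ)/def2-TZVP//B3LYP-D3(BJ)/def2-SVP in the gas phase that comes to 45.2 kcal/mol. As for the shift, in electronic energy in the gas phase, the change from B3LYP-D3(BJ)/def2-SVP to B3LYP-D3(BJ)/def2-TZVP//B3LYP-D3(BJ)/def2-SVP moves the barrier, counted from the reactant at its lowest located minimum, by 0.8 kcal/mol, which counts as about the same.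

Then the remaining levels, one name at a time. For the next one, in electronic energy in the gas phase, the change from B3LYP-D3(BJ)/def2-SVP to PBE0-D3(BJ)/def2-TZVP//B3LYP-D3(BJ)/def2-SVP lowers the barrier, counted from the reactant at its lowest located minimum, by 1.7 kcal/mol. For the one after it, in electronic energy in the gas phase, the change from B3LYP-D3(BJ)/def2-SVP to ωB97M-V/def2-TZVP//B3LYP-D3(BJ)/def2-SVP moves the barrier, counted from the reactant at its lowest located minimum, by 0.9 kcal/mol, which counts as about the same.

One level is still open. Its single points yield a barrier in electronic energy above the reactant at its lowest located minimum at M06-2X/def2-TZVP//B3LYP-D3(BJ)/def2-SVP in the gas phase that comes to 45.6 kcal/mol. Against the geometry's own level, in electronic energy in the gas phase, the change from B3LYP-D3(BJ)/def2-SVP to M06-2X/def2-TZVP//B3LYP-D3(BJ)/def2-SVP raises the barrier, counted from the reactant at its lowest located minimum, by 1.2 kcal/mol.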